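Look at `C=[C:8](/[C:5](O)=[C:3](/C)[NH2:9])[CH3:6]` before anything else, and read off what sits on the reacting atoms. N9 is an amino nitrogen; it carries H9 and is bonded to C3, which also bears a methyl group. C3 is doubly bonded to C5, and C5 carries a hydroxyl group. C5 is singly bonded to C8, and C8 holds two things: a terminal methylene group through a double bond, and the methyl carbon C6. What has to happen for the products `[H]/[N:9]=[C:3](\C)[C:5](O)=[C:8]=C` and `[CH4:6]` to appear? C6-H9 forms, N9-H9 breaks and C6-C8 breaks. Along the chain between them, C3-N9 rises to a double bond, C5-C3 drops to a single bond, and C5-C8 rises to a double bond. The reacting atoms close a ring of six atoms at the transition state, and the methyl group leaves as methane.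

What would you say from the structures alone? The forecaster reasoned that a methyl group is a poor group to lose, since its bond to carbon is strong and the cumulated product should be costly. It thought that the amino nitrogen and the hydroxyl group would ease the shift of the double bonds somewhat, but it still expected a demanding climb. The forecaster judged the products to be less stable than the starting molecule, so it expected a late transition state. It pictured the hydrogen moving first, so that C6-H9 would change before C6-C8. The forecaster assumed one saddle point with no hidden intermediate, so the path should run in a single stage.

Now walk the path with me. Two conventions come before any value. For energies, unless something else is named, an energy here is an electronic energy at B3LYP-D3(BJ)/def2-SVP in the gas phase, and a barrier is counted from the minimum at the reactant end of the path. For bonds, the bond orders are of Wiberg's kind, in the IAO basis and the charges are IAO charges.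

Where do the three bonds of the ring stand near the start of the stretch? Keep your eye on H9, still sitting on nitrogen, and on the methyl carbon: 5% into the stretch of the path in which the bonds change, the electronic energy at B3LYP-D3(BJ)/def2-SVP in the gas phase stands at 39.4 kcal/mol above the minimum at the reactant end of the path; C6-H9 is 1.96 Å long (bond order 0.02), N9-H9 is 1.01 Å long (0.88), C6-C8 is 1.90 Å long (0.89).

Next, ask where the top lies. In the calculation, the transition state comes at 57% of the stretch of the path in which the bonds change. On its position: the blind forecast that the transition state would be late does not hold: judged by how far the bond changes have come, the transition state is central.

How high is that top? The path's own level yields a barrier of 76.2 kcal/mol in electronic energy above the minimum at the reactant end of the path at B3LYP-D3(BJ)/def2-SVP in the gas phase. A single-point energy on the same geometry gives a barrier of 81.5 kcal/mol in electronic energy above the minimum at the reactant end of the path at ωB97M-V/def2-TZVP//B3LYP-D3(BJ)/def2-SVP in the gas phase. The blind forecast of 62.0 kcal/mol for the barrier in electronic energy above the minimum at the reactant end of the path at B3LYP-D3(BJ)/def2-SVP in the gas phase came out 14.2 kcal/mol too low.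

Past the top, look at the same three distances again, and ask to which atom H9 now belongs: 74% into the stretch of the path in which the bonds change, the electronic energy at B3LYP-D3(BJ)/def2-SVP in the gas phase stands at 60.0 kcal/mol above the minimum at the reactant end of the path; C6-H9 is 1.10 Å long (bond order 0.81), N9-H9 is 1.63 Å long (0.12), C6-C8 is 2.43 Å long (0.06).

What about the two bonds to H9, the one it gives up and the one it makes? The computed bond orders show that along the path N9-H9 and C6-H9 change together. As for the methyl carbon's two bonds, the blind forecast that C6-H9 would change before C6-C8 along the path has the numbers leaning against it: the bond orders at the two points shown put C6-C8 ahead, though not by enough on every measure for a firm call.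

One question is left: how many stages does this path have? The forecast that the path would run in one stage holds: the path has a single stage.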